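The forecaster saw the drawn structures, the list of bonds that change, and the level and medium of the calculation. It saw no energy, no length and no bond order.

What do the structures show? The reactant `[H]/N=C\[C:7]1=[CH:3][CH:6](O)[CH2:5]1` is a four-membered carbon ring. C7 carries the imine side chain and is doubly bonded to C3. C6 carries the hydroxyl group, and C5 is a methylene carbon. The product `[H]/N=C\[C:7](/[CH:3]=[CH:6]\O)=[CH2:5]` is an open chain.

Which bonds must change? C6-C5 breaks. C6-C3 rises to a double bond, C7-C3 drops to a single bond, and C5-C7 rises to a double bond. The hydroxyl group ends on a terminal carbon of the new chain, and the imine group stays on C7.

How did the forecaster come to a barrier? The forecaster reasoned from the opening of the parent ring without substituents. It reasoned that the oxygen lone pair on C6 would assist the breaking bond as the hydroxyl group turns outward, but it mistook the direction: the drawn product is the Z enol, so the hydroxyl group must turn inward. The imine group was thought to stabilise the delocalised transition state slightly. On the forecaster's reasoning, both groups should therefore take something off the parent value.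

How did it picture the saddle point? The forecaster thought the release of the small ring would make the step exothermic. An exothermic step with such assistance should reach its saddle with the breaking bond only moderately stretched, and the forecaster concluded that the transition state would be early.

Now the geometry of the breaking bond. The optimised reactant shows a C6-C5 distance of 1.58 Å at the reactant end of the path, and at the saddle point there is a C6-C5 distance of 2.19 Å at the transition state. On that length, the forecast of 2.12 Å for C6-C5 is 0.07 Å shorter than the calculated value and counts as a hit.

How far have the bonds come at that point? A word on terms: by bond order is meant the Wiberg bond order in the IAO basis, by charge the IAO charge, at B3LYP-D3(BJ)/def2-SVP. The reacting atoms form a ring of four atoms at the transition state, and along the path the bonds change in one stage. The calculation finds C6-C5 with a bond order of 0.54 at the transition state, beside C6-C3 with a bond order of 1.27. The other two bonds of the ring appear as C7-C3 with a bond order of 1.50 and C5-C7 with a bond order of 1.30. Along its own course, C6-C5 has covered 47% of the way to its product bond order. The blind forecast that the transition state would be early does not hold: the transition state is central.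

How high is the saddle? The convention comes before any energy: barriers are counted from the minimum at the reactant end of the path; unless something else is named they are given in electronic energy, in the gas phase, at ωB97M-V/def2-TZVP//B3LYP-D3(BJ)/def2-SVP. The opening of the ring ends with a reaction energy in electronic energy between the minima at the two ends of the path at ωB97M-V/def2-TZVP//B3LYP-D3(BJ)/def2-SVP in the gas phase that comes to -12.7 kcal/mol. With the geometry level itself, the computed climb is a 37.5 kcal/mol barrier in electronic energy above the minimum at the reactant end of the path at B3LYP-D3(BJ)/def2-SVP in the gas phase. A second functional yields a 41.2 kcal/mol barrier in electronic energy above the minimum at the reactant end of the path at M06-2X/def2-TZVP//B3LYP-D3(BJ)/def2-SVP in the gas phase. The reference treatment arrives at a 41.6 kcal/mol barrier in electronic energy above the minimum at the reactant end of the path at ωB97M-V/def2-TZVP//B3LYP-D3(BJ)/def2-SVP in the gas phase. As to this height, the blind forecast of 27.0 kcal/mol for the barrier in electronic energy above the minimum at the reactant end of the path at ωB97M-V/def2-TZVP//B3LYP-D3(BJ)/def2-SVP in the gas phase lies 14.6 kcal/mol under the calculated value.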